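How high is the barrier for this four-membered ring to open, and how close did a forecast from the drawing alone come?

Start with what the forecaster could see, and what not. It had the structures, the bonds that change, the level, the medium and the question. It had no number from the calculation: no energy, no distance, no bond order. Let us put ourselves in the same seat and look at the step as drawn: `CO[C@@H:2]1[C:8](=O)[CH:9]=[C:1]1c1ccc(Br)cc1>>CO/[CH:2]=[C:1](/c1ccc(Br)cc1)[CH:9]=[C:8]=O`.

Read the left side slowly. Four carbons make the ring: C2, C8, C9 and C1. C2 carries the methoxy group and one hydrogen. C8 is the carbonyl carbon. C9 carries one hydrogen, and C1 carries the bromophenyl group. The double bond of the ring joins C9 and C1. Now read the right side. The ring is gone, and an open chain runs from the methoxy group through C2, C1 and C9 to C8, which keeps its oxygen. The bromophenyl group still sits on C1. So C8-C2 breaks, C1-C2 rises to a double bond, C8-C9 rises to a double bond, and C9-C1 drops to a single bond.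

The step drawn here, read from left to right, is an electrocyclic ring opening of a cyclobutenone to a vinylketene.

What would somebody reason from that drawing? The forecaster reasoned that the methoxy group on C2 would act as a strong donor. It mistakenly expected that group to swing outward as the ring opens, though the drawn product, with the methoxy group cis to the ketene unit, requires it to swing inward. On that mistaken premise, its lone pair should then feed the growing pi system along C1-C2 and ease the transition state. The forecaster thought the bromophenyl group on C1 would help as well, through conjugation with the emerging vinylketene. The carbonyl carbon C8 should accept the electron density released by the breaking bond. The forecaster concluded that all of this would keep the barrier down, and it guessed a figure for that barrier. For C8-C2 it expected a stretch well beyond a single bond and short of complete separation, and it guessed a length to match. The forecaster reasoned that the bond breaking would be partial and the conjugation only partly developed; it concluded that the transition state would sit in the middle of the path.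

Now to the calculation, beginning with the course of the path: the path runs in one stage. Barriers are counted from the minimum at the reactant end of the path; unless something else is named they are given in electronic energy, in the gas phase, at ωB97X-D/def2-TZVP//B3LYP-D3(BJ)/def2-SVP.

How do the two ends of the path compare? The calculation arrives at a reaction energy in electronic energy between the minima at the two ends of the path at ωB97X-D/def2-TZVP//B3LYP-D3(BJ)/def2-SVP in the gas phase that comes to 4.1 kcal/mol.

Then there is the medium around the molecule. Going from the gas phase to a conductor-like polarizable continuum model of acetonitrile at B3LYP-D3(BJ)/def2-SVP, in electronic energy, raises the barrier, counted from the reactant at its lowest located minimum, by 1.1 kcal/mol. Going from the gas phase to a conductor-like polarizable continuum model of toluene at B3LYP-D3(BJ)/def2-SVP, in electronic energy, moves the barrier, counted from the reactant at its lowest located minimum, by 0.6 kcal/mol, which counts as about the same.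

Now for the height of the climb, which is the heart of your question. With the saddle point and the minima on both sides kept as optimised at B3LYP-D3(BJ)/def2-SVP, the barrier in electronic energy above the minimum at the reactant end of the path in the gas phase comes to 33.2 kcal/mol at B3LYP-D3(BJ)/def2-SVP, 33.9 kcal/mol at B3LYP/6-31G(d), 36.2 kcal/mol at M06-2X/def2-TZVP, 37.3 kcal/mol at ωB97M-V/def2-TZVP and 37.4 kcal/mol at ωB97X-D/def2-TZVP. The blind forecast of 26.0 kcal/mol for the barrier in electronic energy above the minimum at the reactant end of the path at ωB97X-D/def2-TZVP//B3LYP-D3(BJ)/def2-SVP in the gas phase came out 11.4 kcal/mol too low.

Next comes the bond that opens the ring. The optimised structures have C8-C2 measuring 1.58 Å at the reactant end of the path and C8-C2 measuring 2.11 Å at the transition state. The forecast of 2.08 Å for C8-C2 came out 0.03 Å too short, which counts as a hit.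

To go further we need one convention for the electrons. Bond orders are Wiberg bond orders in the IAO basis and charges are IAO charges, at B3LYP-D3(BJ)/def2-SVP.

Take the two ends of the breaking bond. The carbonyl carbon carries 0.34 e on C8 at the reactant end of the path and 0.37 e on C8 at the transition state. The carbon with the methoxy group carries 0.03 e on C2 at the reactant end of the path and -0.01 e on C2 at the transition state.

How far have the bonds come at the saddle point? The breaking bond shows a C8-C2 bond order of 0.40. C8-C2 has covered 57% of the way to its product bond order. The neighbouring ring bonds carry a C8-C9 bond order of 1.36, a C1-C2 bond order of 1.23 and a C9-C1 bond order of 1.32. The blind forecast that the transition state would be central holds: this is a central transition state.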